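`[CH2:9]=[N+:1]=[N-:2].CC(C)(C)/[CH:5]=[CH:3]/[N+](=O)[O-]`

The ring of atoms in which the bonds change holds five members at the transition state, C9, N1, N2, C3 and C5, and it belongs to this reaction: `[CH2:9]=[N+:1]=[N-:2].CC(C)(C)/[CH:5]=[CH:3]/[N+](=O)[O-]>>CC(C)(C)[C@@H:5]1[CH2:9][N:1]=[N:2][C@H:3]1[N+](=O)[O-]`. Three of those atoms come from the diazo partner, `[CH2:9]=[N+:1]=[N-:2]`. C9 is its methylene carbon, N1 the central nitrogen with the formal positive charge, and N2 the terminal nitrogen with the formal negative charge. The other two atoms come from the alkene, `CC(C)(C)/[CH:5]=[CH:3]/[N+](=O)[O-]`, where C5 bears the tert-butyl group and C3 bears the nitro group, the two groups drawn trans across the double bond.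

Reading the product atom by atom fixes what has to happen. In `CC(C)(C)[C@@H:5]1[CH2:9][N:1]=[N:2][C@H:3]1[N+](=O)[O-]`, C9 is bonded to C5 and N2 is bonded to C3. Two bonds form, C9-C5 and N2-C3, and neither is present on the left of the arrow. Each new bond runs from one end of the three-atom chain C9, N1, N2 to one carbon of the alkene, so the chain and those two carbons close into one ring. The methylene carbon goes to the carbon bearing the tert-butyl group, and the terminal nitrogen goes to the carbon bearing the nitro group. C5-C3 drops to a single bond, and C9-N1 drops to a single bond as well. N1-N2 is drawn as a double bond on both sides of the arrow. The formal charges on N1 and N2 are absent from the product, where N1 is bonded to C9 and N2 to C3. The nitro group keeps its own formal charges and stays on C3. No hydrogen changes its atom: C9 keeps two, and C5 and C3 keep one each. C3 and C5 are stereocentres in the product as drawn.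

How high is the barrier for passing through this ring?

Energies are electronic, at B3LYP-D3(BJ)/def2-SVP; the barrier is counted from the complex of the two partners; each number in a solvent rests on single points at the gas-phase geometries and is set against the gas phase; 0.5 kcal/mol or less counts as about the same. The calculation finds a barrier of 14.4 kcal/mol in the gas phase for this step. In acetonitrile the conductor-like model lowers the barrier by 3.3 kcal/mol and SMD lowers it by 3.3 kcal/mol. In toluene the conductor-like model lowers the barrier by 1.6 kcal/mol and SMD lowers it by 1.4 kcal/mol. Of the two solvents in the conductor-like model, acetonitrile gives the lower barrier, by 1.7 kcal/mol. By charge is meant the IAO charge. The labelled atoms are, as drawn, C9, N1 and N2 of the diazo partner and C5 and C3 of the alkene: C9-C5 forms, N2-C3 forms, C9-N1 drops to a single bond, and C5-C3 drops to a single bond. At the transition state the labelled atoms bear 0.23 e less charge, signs aside, than at the reactant end of the path. Take 100 steps computed alike whose labelled atoms bear over 0.10 e less charge, signs aside, at the transition state: acetonitrile in the conductor-like model lowers the barrier in 31 of them, leaves it about the same in 38 and raises it in 31; this step is among the 31 with the lower barrier; in SMD acetonitrile lowers this step's barrier.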